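Which bonds have to be made and broken in `C[B:5](C)[C:7](C)(C)[C:1](C(F)(F)F)=[O:6]>>C[B:5](C)[O:6][C:1](C(F)(F)F)=[C:7](C)C`? Read the labels on both sides and you have it: B5-O6 forms and B5-C7 breaks. Now walk along the atoms. On the left, B5 carries two methyl groups and is bonded to C7. C7 carries two methyl groups of its own and is bonded to C1, and C1 carries the trifluoromethyl group and a double bond to O6. On the right, B5 still has its two methyl groups, but its third bond now goes to O6. What has happened to the chain of atoms in between? C7-C1 rises to a double bond, and C1-O6 drops to a single bond.

The step drawn here, read from left to right, is a 1,3-shift of boron from carbon to oxygen in an alpha-boryl ketone.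

What is open for you now? How high is the saddle point between these two structures, what energy separates the two ends, and how far do those numbers differ from one level of theory to the next? Take the geometries in hand before you touch an energy. The saddle point and the minima on both sides were optimised at B3LYP-D3(BJ)/def2-SVP, and that is the geometry's own level. Every other level you meet in this case is a single point on those structures.

From here on, the level is B3LYP-D3(BJ)/def2-SVP in the gas phase, the energies are given in electronic energy and a barrier is counted from the reactant at its lowest located minimum, unless something else is named. What does the geometry's own level say? The calculation finds a barrier that comes to 16.1 kcal/mol above the reactant at its lowest located minimum, in electronic energy at B3LYP-D3(BJ)/def2-SVP in the gas phase. Between the two ends lies a -25.4 kcal/mol reaction energy between the reactant and the product, each at its lowest located minimum, in electronic energy at B3LYP-D3(BJ)/def2-SVP in the gas phase.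

Now change the level and leave the structures alone. Take PBE0-D3(BJ)/def2-SVP, whose name carries the basis set of the geometry's level. What comes out for the saddle point? This single point returns a barrier that comes to 13.2 kcal/mol above the reactant at its lowest located minimum, in electronic energy at PBE0-D3(BJ)/def2-SVP//B3LYP-D3(BJ)/def2-SVP in the gas phase. The step as a whole comes with a -24.1 kcal/mol reaction energy between the reactant and the product, each at its lowest located minimum, in electronic energy at PBE0-D3(BJ)/def2-SVP//B3LYP-D3(BJ)/def2-SVP in the gas phase. And the shift against the geometry's own level? In electronic energy in the gas phase, the change from B3LYP-D3(BJ)/def2-SVP to PBE0-D3(BJ)/def2-SVP//B3LYP-D3(BJ)/def2-SVP lowers the barrier, counted from the reactant at its lowest located minimum, by 2.9 kcal/mol.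

Next, turn to the two levels that share the other basis set, one functional after the other. What do you get from M06-2X/def2-TZVP? Its single point comes out as a barrier that comes to 15.9 kcal/mol above the reactant at its lowest located minimum, in electronic energy at M06-2X/def2-TZVP//B3LYP-D3(BJ)/def2-SVP in the gas phase. For the two ends it has a -25.6 kcal/mol reaction energy between the reactant and the product, each at its lowest located minimum, in electronic energy at M06-2X/def2-TZVP//B3LYP-D3(BJ)/def2-SVP in the gas phase. Set this beside the starting level: in electronic energy in the gas phase, the change from B3LYP-D3(BJ)/def2-SVP to M06-2X/def2-TZVP//B3LYP-D3(BJ)/def2-SVP moves the barrier, counted from the reactant at its lowest located minimum, by 0.2 kcal/mol: the two values count as about the same.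

That leaves ωB97X-D/def2-TZVP. Where does it put the saddle point? Here you read a barrier that comes to 16.9 kcal/mol above the reactant at its lowest located minimum, in electronic energy at ωB97X-D/def2-TZVP//B3LYP-D3(BJ)/def2-SVP in the gas phase. The two ends are separated by a -22.0 kcal/mol reaction energy between the reactant and the product, each at its lowest located minimum, in electronic energy at ωB97X-D/def2-TZVP//B3LYP-D3(BJ)/def2-SVP in the gas phase. One shift remains for you to note: in electronic energy in the gas phase, the change from B3LYP-D3(BJ)/def2-SVP to ωB97X-D/def2-TZVP//B3LYP-D3(BJ)/def2-SVP moves the barrier, counted from the reactant at its lowest located minimum, by 0.8 kcal/mol: the two values count as about the same.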